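A: Start with what the forecaster had. It saw the drawn structures, `C=[CH:3][CH:2](O)[C:5](=[O:6])[NH:8]C` going to `O[CH:2]=[C:5]=[O:6]` and `C=[CH:3][NH:8]C`, the list of bonds that change, the method and the medium. It saw no energy, no geometry and no bond order.

B: Then read the change off the drawing for me.

A: C3 is the inner carbon of the vinyl group, and it hangs on C2, the carbon that bears the hydroxyl group. C2 is joined to the carbonyl carbon C5, and C5 carries O6 and the methylamino nitrogen N8. In this one step N8-C3 forms, C2-C3 breaks and N8-C5 breaks. C3, C2, C5 and N8 close a ring of four atoms at the transition state, while O6 stays outside it.

B: What did the forecaster make of that ring?

A: The forecaster reasoned that a four-centre array would give poor orbital overlap for a path in one stage. It argued that the outer vinyl carbon takes no part in the new bond, so that no six-centre route would be open. It also expected the step to cost energy, because the amide linkage would be given up for a ketene and an enamine. The forecaster judged that the hydroxyl group and the nitrogen would help only slightly. From all this it expected a barrier above ordinary pericyclic values.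

B: And the geometry?

A: The forecaster inferred that an energy-consuming step should have a product-like saddle point, which it expected to lie late on the path. It expected C2-C3 to be clearly stretched. The forecaster thought that the amide bond N8-C5 would be the stronger one, so that it should be stretched somewhat less and yet be clearly broken.

B: Good. Now the optimised saddle point. Where does the carbon-carbon bond stand?

A: It starts with C2-C3 at 1.51 Å at the reactant end of the path, and the saddle point has C2-C3 at 2.02 Å at the transition state. On that distance, the forecast of 2.15 Å for C2-C3 was 0.13 Å too long, which counts as a hit.

B: What about the amide bond?

A: The calculation starts it with N8-C5 at 1.36 Å at the reactant end of the path and finds N8-C5 at 1.52 Å at the transition state. The forecast of 1.95 Å for N8-C5 was 0.43 Å too long.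

B: The new bond to nitrogen?

A: The saddle point shows N8-C3 at 1.75 Å, against N8-C3 at 1.36 Å at the product end of the path.

B: Lengths are one measure. How far have the bonds come by bond order?

A: A convention beforehand: charges are IAO charges and bond orders are Wiberg bond orders in the IAO basis, at B3LYP-D3(BJ)/def2-SVP. By that measure N8-C3 has made 50% of its change in bond order at the transition state, and C2-C3 has made 53% of its change in bond order. For the amide bond, N8-C5 has made 34% of its change in bond order.

B: Does the vibration along the path involve the same bonds?

A: The structure has a single imaginary frequency of 711i cm-1. In it, of the stretching of the three forming and breaking bonds in the imaginary mode, N8-C3 makes up 55%, and of the stretching of the three forming and breaking bonds in the imaginary mode, C2-C3 makes up 41%. As for the amide bond, of the stretching of the three forming and breaking bonds in the imaginary mode, N8-C5 makes up 4%.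

B: Which place on the path does that give the saddle point?

A: Over the set, the three forming and breaking bonds have made 46% of their change in bond order on average at the transition state. Concerning its position, the blind forecast that the transition state would be late does not hold: the saddle point is central.

B: Then the energies. How are they counted?

A: In this way: what follows is electronic energy at ωB97M-V/def2-TZVP on geometries from B3LYP-D3(BJ)/def2-SVP in the gas phase wherever nothing else is named, with each barrier counted from the minimum at the reactant end of the path. Between the two ends the computed path has a reaction energy of 41.7 kcal/mol in electronic energy between the minima at the two ends of the path at ωB97M-V/def2-TZVP//B3LYP-D3(BJ)/def2-SVP in the gas phase.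

B: How high is the climb itself?

A: The calculation gives a 94.4 kcal/mol barrier in electronic energy above the minimum at the reactant end of the path at ωB97M-V/def2-TZVP//B3LYP-D3(BJ)/def2-SVP in the gas phase. Against this number, the blind forecast of 66.0 kcal/mol for the barrier in electronic energy above the minimum at the reactant end of the path at ωB97M-V/def2-TZVP//B3LYP-D3(BJ)/def2-SVP in the gas phase was 28.4 kcal/mol too low.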